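A: Look at the ring in `O=[S@@:2]1[O:8][CH2:3][CH:4]=[CH:5][C@@H:6]1c1ccccc1F`. It has six atoms. C6 carries an ortho-fluorophenyl group and is bonded to S2. S2 bears a doubly bonded oxygen and is joined to O8. O8 leads to the methylene carbon C3, and C4 and C5 share the ring double bond.

B: Which bonds are on the move?

A: As drawn, the step is `O=[S@@:2]1[O:8][CH2:3][CH:4]=[CH:5][C@@H:6]1c1ccccc1F>>O=[S:2]=[O:8].Fc1ccccc1/[CH:6]=[CH:5]/[CH:4]=[CH2:3]`. C6-S2 breaks and C3-O8 breaks. C6-C5 rises to a double bond, C4-C3 rises to a double bond, C5-C4 drops to a single bond, and O8-S2 rises to a double bond. Sulfur dioxide leaves, and the aryl diene is the other fragment.

B: Where is the fork, then, with the same bonds on every route?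

A: In the names. The four paths are the endo E-alkene path, the exo Z-alkene path, the exo E-alkene path and the endo Z-alkene path. The E-alkene paths end in `C=C/C=C/c1ccccc1F`, the Z-alkene paths in `C=C/C=C\c1ccccc1F`. At each transition state the reacting atoms form a ring of six atoms.

B: What would one expect from the structures alone?

A: The forecaster reasoned that in the Z-alkene paths the aryl ring would have to swing in toward C3. It expected the ortho fluorine to make that inward position worse, and it expected both Z-alkene paths to lie above both E-alkene paths. Within each pair the oxygen on S2 should matter less. The forecaster argued that an endo oxygen would gain a favourable interaction with the developing diene. The same preference was expected for the Z-alkene pair. The forecaster expected that the barriers would rise from the endo E-alkene path through the exo E-alkene and endo Z-alkene paths to the exo Z-alkene path. Energies are given in electronic energy at ωB97M-V/def2-TZVP//B3LYP-D3(BJ)/def2-SVP in the gas phase, unless something else is named, and a barrier is counted from the reactant at its lowest located minimum. On the sequence of barriers, the blind forecast that the barriers would rise in the order the endo E-alkene path, the exo E-alkene path, the endo Z-alkene path and the exo Z-alkene path holds: in rising order of the barrier in electronic energy above the reactant at its lowest located minimum at ωB97M-V/def2-TZVP//B3LYP-D3(BJ)/def2-SVP in the gas phase: the endo E-alkene path, 23.8 kcal/mol; the exo E-alkene path, 26.7 kcal/mol; the endo Z-alkene path, 29.1 kcal/mol; the exo Z-alkene path, 30.8 kcal/mol.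

B: What do the transition states look like?

A: By bond order is meant the Wiberg bond order in the IAO basis, at B3LYP-D3(BJ)/def2-SVP. The transition state is central in all four paths. For the carbon-sulfur bond, in rising order of the share of its change in bond order that C6-S2 has made at the transition state: the endo E-alkene path, 59%, and the exo E-alkene path, 60%, and the endo Z-alkene path, 61%, about the same; the exo Z-alkene path, 67%.

B: And C3-O8?

A: C3-O8 stands at 52% of its change in bond order at the transition state of the endo E-alkene path, and C3-O8 stands at 48% of its change in bond order at the transition state of the exo E-alkene path. C3-O8 stands at 53% of its change in bond order at the transition state of the endo Z-alkene path, and C3-O8 stands at 52% of its change in bond order at the transition state of the exo Z-alkene path. The E-alkene pair shows a synchronicity of 0.94 at the transition state of the endo E-alkene path and a synchronicity of 0.89 at the transition state of the exo E-alkene path. The Z-alkene pair shows a synchronicity of 0.93 at the transition state of the endo Z-alkene path and a synchronicity of 0.87 at the transition state of the exo Z-alkene path.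

B: Set the two E-alkene paths side by side.

A: The endo E-alkene path is favoured over the exo E-alkene path, of the paths computed: the barrier in electronic energy above the reactant at its lowest located minimum at ωB97M-V/def2-TZVP//B3LYP-D3(BJ)/def2-SVP in the gas phase of the exo E-alkene path lies 2.9 kcal/mol above that of the endo E-alkene path.

B: Do the levels tried all name the same path?

A: They divide on this, and some name a different path. For comparison, the calculation also has a barrier of 18.3 kcal/mol in electronic energy above the reactant at its lowest located minimum at B3LYP-D3(BJ)/def2-SVP in the gas phase on the endo E-alkene path, beside a barrier of 18.3 kcal/mol in electronic energy above the reactant at its lowest located minimum at B3LYP-D3(BJ)/def2-SVP in the gas phase on the exo E-alkene path.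

B: Now the reaction energies.

A: In rising order of the reaction energy in electronic energy between the separate, relaxed molecules of the two sides at ωB97M-V/def2-TZVP//B3LYP-D3(BJ)/def2-SVP in the gas phase: the endo E-alkene path, 6.7 kcal/mol, and the exo E-alkene path, 6.8 kcal/mol, about the same; the endo Z-alkene path, 8.7 kcal/mol, and the exo Z-alkene path, 8.7 kcal/mol, about the same.

B: Does the reaction energy go along with the barrier here?

A: Among the four paths, in every pair that differs in both, the lower barrier in electronic energy above the reactant at its lowest located minimum at ωB97M-V/def2-TZVP//B3LYP-D3(BJ)/def2-SVP in the gas phase goes with the lower reaction energy between the separate, relaxed molecules of the two sides; in two further pairs the barrier differs though the reaction energy does not.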